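Question: for the step `C=[C:1]=[N+:8]([C-:7]=C)[CH2:9]N>>C=[C:1]([N:8]=[C:7]=C)[CH2:9]N`, how high is the barrier, how long are the two reacting bonds at the saddle point, and where on the path does the saddle point lie?

The forecaster could see the two drawn structures, the list of bonds that change, the method and the medium. It could see no energy, no optimised geometry, no bond order and no charge. The drawings show this. In the reactant `C=[C:1]=[N+:8]([C-:7]=C)[CH2:9]N` the aminomethyl carbon C9 is attached to N8, which bears a formal positive charge. N8 is also bonded to C1, the central carbon of a cumulated unit, and to C7, which bears a formal negative charge and a double bond to a methylene end. In the product `C=[C:7]=[N:8][C:1](=C)[CH2:9]N` the aminomethyl group stands on C1, and no formal charge remains. C9-N8 breaks and C9-C1 forms, so the group moves from nitrogen to the neighbouring carbon. C1, N8 and C9 make up the ring of three atoms through which the shift passes, and C7 lies outside that ring.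

From these drawings the forecaster reasoned that the shift removes the charge separation of the reactant, and it expected a strongly exothermic step. The forecaster thought that the amino group on C9 could stabilise whatever radical or cationic character develops on C9 as its bond to nitrogen loosens. It also reasoned that a shift to the neighbouring atom in one motion is disfavoured by its orbitals, so the barrier should not vanish despite the driving force. Because the step should release so much energy, the forecaster expected an early transition state. The breaking bond should then be stretched only somewhat beyond a single bond, and the forming contact should still be long, with C9 expected closer to nitrogen than to carbon.

Now the calculation, geometry first. C9 starts out with a C9-N8 distance of 1.53 Å at the reactant end of the path. At the saddle point the optimised structure has a C9-N8 distance of 2.37 Å at the transition state. On this breaking bond, the forecast of 1.85 Å for C9-N8 is 0.52 Å shorter than the calculated value. The other side of the three-atom ring shows a C9-C1 distance of 2.70 Å, and the finished bond has a C9-C1 distance of 1.52 Å at the product end of the path. The blind forecast of 2.20 Å for C9-C1 at the transition state is 0.50 Å shorter than the calculated value. The saddle point carries a single imaginary frequency of 351i cm-1, and of the stretching of the two forming and breaking bonds in the imaginary mode, C9-N8 makes up 95%.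

The energy is the next question, and its convention must be fixed: what follows is electronic energy at ωB97M-V/def2-TZVP on geometries from B3LYP-D3(BJ)/def2-SVP in the gas phase wherever nothing else is named, with each barrier counted from the minimum at the reactant end of the path. The climb from the reactant comes out as a barrier of 26.7 kcal/mol in electronic energy above the minimum at the reactant end of the path at ωB97M-V/def2-TZVP//B3LYP-D3(BJ)/def2-SVP in the gas phase. As to that height, the blind forecast of 18.0 kcal/mol for the barrier in electronic energy above the minimum at the reactant end of the path at ωB97M-V/def2-TZVP//B3LYP-D3(BJ)/def2-SVP in the gas phase lies 8.7 kcal/mol under the calculated value. Beyond the saddle point the calculation finds a reaction energy in electronic energy between the minima at the two ends of the path at ωB97M-V/def2-TZVP//B3LYP-D3(BJ)/def2-SVP in the gas phase that comes to -66.7 kcal/mol.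

What remains is the place of the saddle point on the path, which is read from how far the bonds have changed. A word on the measures: the bond orders are of Wiberg's kind, in the IAO basis and the charges are IAO charges, at B3LYP-D3(BJ)/def2-SVP. For the bond to nitrogen, C9-N8 stands at 82% of its change in bond order at the transition state, while for the bond to carbon, C9-C1 stands at 13% of its change in bond order. In sequence, along the path C9-N8 changes before C9-C1, and the path runs in one stage. The two bonds that only change their order show an N8-C7 bond order of 1.87 at the transition state and a C1-N8 bond order of 1.38. Over the pair that is made and broken, the two forming and breaking bonds have made 47% of their change in bond order on average. The blind forecast that the transition state would be early does not hold: the saddle point is central.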